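Look first at what sits on the reacting atoms as drawn: `CCC(=O)/[CH:5]=[CH:4]\[O:9][CH2:2][C:6]#[CH:8]>>CCC(=O)[C@@H:5]([CH:8]=[C:6]=[CH2:2])[CH:4]=[O:9]`. C5 carries the ketone carbonyl group of a propanoyl chain and is joined by a double bond to C4. C4 bears the ether oxygen O9, and O9 is bonded to the methylene carbon C2. C2 is bonded to C6, and C6 has a triple bond to the terminal carbon C8.

What has to change? C5-C8 forms and O9-C2 breaks. C4-O9 rises to a double bond and C5-C4 drops to a single bond. C2-C6 rises to a double bond, and C6-C8 drops from a triple to a double bond. The step drawn here, read from left to right, is a propargyl Claisen-type [3,3]-sigmatropic rearrangement to an allene. At the transition state the reacting atoms form a ring of six atoms, and the ketone carbonyl group here is s-trans to the reacting C5-C4 double bond.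

What would you expect from these structures? The forecaster reasoned that the oxygen and the ketone would form a push-pull system. It reasoned that this would stabilise the reactant and cost a little in the barrier. The forecaster thought that the ketone could delocalise charge developing at C5, and that this would partly compensate. The forecaster expected the s-trans form to forgo some conjugation, and it judged the path to be slightly elevated. The forecaster reasoned that exchanging a carbon-oxygen single bond and a carbon-carbon double bond for a carbon-carbon single bond and a carbonyl would pay strongly. It expected the change from alkyne to allene and the lost push-pull conjugation to reduce that gain. You would then look for a moderately downhill step.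

Now to the calculation. Barriers are counted from the reactant at its lowest located minimum; unless something else is named they are given in electronic energy, in the gas phase, at ωB97M-V/def2-TZVP//B3LYP-D3(BJ)/def2-SVP. How high is the climb? The saddle point lies at a 31.5 kcal/mol barrier in electronic energy above the reactant at its lowest located minimum at ωB97M-V/def2-TZVP//B3LYP-D3(BJ)/def2-SVP in the gas phase. The blind forecast of 29.0 kcal/mol for the barrier in electronic energy above the reactant at its lowest located minimum at ωB97M-V/def2-TZVP//B3LYP-D3(BJ)/def2-SVP in the gas phase came out 2.5 kcal/mol too low.

What happens if you keep the geometries and change the level? With the saddle point and the minima on both sides kept as optimised at B3LYP-D3(BJ)/def2-SVP, the barrier in electronic energy above the reactant at its lowest located minimum in the gas phase comes to 27.5 kcal/mol at B3LYP-D3(BJ)/def2-SVP, 31.5 kcal/mol at M06-2X/6-31G(d), 29.4 kcal/mol at PBE0-D3(BJ)/def2-SVP, 31.5 kcal/mol at ωB97X-D/6-311+G(d,p) and 31.5 kcal/mol at ωB97M-V/def2-TZVP. You can also take each level against the one that produced the geometries. In electronic energy in the gas phase, the change from B3LYP-D3(BJ)/def2-SVP to M06-2X/6-31G(d)//B3LYP-D3(BJ)/def2-SVP raises the barrier, counted from the reactant at its lowest located minimum, by 4.0 kcal/mol. In electronic energy in the gas phase, the change from B3LYP-D3(BJ)/def2-SVP to PBE0-D3(BJ)/def2-SVP//B3LYP-D3(BJ)/def2-SVP raises the barrier, counted from the reactant at its lowest located minimum, by 1.9 kcal/mol. In electronic energy in the gas phase, the change from B3LYP-D3(BJ)/def2-SVP to ωB97X-D/6-311+G(d,p)//B3LYP-D3(BJ)/def2-SVP raises the barrier, counted from the reactant at its lowest located minimum, by 4.0 kcal/mol.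

Where does the step lead? The path ends with a reaction energy of -18.8 kcal/mol in electronic energy between the minima at the two ends of the path at ωB97M-V/def2-TZVP//B3LYP-D3(BJ)/def2-SVP in the gas phase. The same minima also show a reaction energy of -19.4 kcal/mol in electronic energy between the minima at the two ends of the path at B3LYP-D3(BJ)/def2-SVP in the gas phase. The separate molecules show a reaction energy of -19.9 kcal/mol in electronic energy between the separate, relaxed molecules of the two sides at ωB97M-V/def2-TZVP//B3LYP-D3(BJ)/def2-SVP in the gas phase. The blind forecast of -13.0 kcal/mol for the reaction energy in electronic energy between the separate, relaxed molecules of the two sides at ωB97M-V/def2-TZVP//B3LYP-D3(BJ)/def2-SVP in the gas phase came out 6.9 kcal/mol too high.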